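`[CH2:9]=[O+:4][O-:1].O=C1CCC[CH:7]=[C:5]1Cl`

The bonds to make are C9-C5 and O1-C7, and the two sides of the drawing show where they go: `[CH2:9]=[O+:4][O-:1].O=C1CCC[CH:7]=[C:5]1Cl>>O=C1CCC[C@H:7]2[O:1][O:4][CH2:9][C@@:5]12Cl`. As drawn, from left to right, this step is a 1,3-dipolar cycloaddition of a carbonyl oxide to an alkene.

On the left stands `[CH2:9]=[O+:4][O-:1]`, a chain of three heavy atoms: C9 is a methylene carbon double-bonded to O4, and O4 is single-bonded to O1. O4 carries the formal plus charge and O1 the formal minus charge. Beside it stands `O=C1CCC[CH:7]=[C:5]1Cl`, a six-membered ring ketone with one ring double bond, C5-C7. C5 bears the chlorine and is attached to the ketone carbon, while C7 bears one hydrogen.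

On the right stands one molecule, `O=C1CCC[C@H:7]2[O:1][O:4][CH2:9][C@@:5]12Cl`. The terminal oxygen O1 bonds to C7, the ring carbon with the hydrogen, and the methylene carbon C9 bonds to C5, the ring carbon with the chlorine. In the same step, C9-O4 drops to a single bond and C5-C7 drops to a single bond. The new ring has five members, C5, C7, O1, O4 and C9, with its two oxygens adjacent, and it shares the C5-C7 bond with the six-membered ring. C5 and C7 are stereocentres in the product, each drawn with a defined configuration. The product carries no formal charges.

Both reaction energies are differences between the separate, relaxed molecules of the two sides, product side less reactant side; throughout this class two molecules become one; everything here is at B3LYP-D3(BJ)/def2-SVP in the gas phase, the geometries and harmonic frequencies too; free energies are for ideal gases at 298.15 K, each species at 1 atm. The correction of this step is +17.9 kcal/mol: its reaction energy is -64.7 kcal/mol in electronic energy and -46.8 kcal/mol in free energy. +14.2 kcal/mol is the entropy term by itself: two freely moving molecules have become one, which trades translation and rotation for vibration; beside the entropy term stands +3.7 kcal/mol of zero-point energy and thermal enthalpy. Across all classes, over 22,021 computed steps in which two molecules become one (none larger than 28 non-hydrogen atoms), the correction has a median of +18.1 kcal/mol, and four in five lie between +16.1 kcal/mol and +19.7 kcal/mol; where no class is known, add 18.1 kcal/mol to the electronic reaction energy and keep a margin of 2.0 kcal/mol. That count is mostly of cycloadditions, though, and a whole class of any kind can lie outside its margin, often at about 15 kcal/mol. Set apart as this class, 241 counted steps show a median correction of +17.9 kcal/mol, with +17.2 kcal/mol to +18.6 kcal/mol for four in five; this step's own correction lies inside that range. To estimate the reaction energy in free energy of a further step of this class, add 17.9 kcal/mol to its electronic reaction energy and allow 0.7 kcal/mol (how far that range reaches from its median); what the margin covers is the correction's spread, not the error of a reaction energy. For this step the coarser estimate is -46.6 kcal/mol, the computed value -46.8 kcal/mol: 0.2 kcal/mol away, inside the coarser rule's margin of 2.0 kcal/mol. With the class's median, -64.7 kcal/mol plus 17.9 kcal/mol, the estimate for this step, -46.8 kcal/mol, meets the computed value to the tenth; of the two the class's rule lands nearer.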